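`Fc1c(F)c(F)c([C:2](=[O:3])[CH2:9][SiH3:6])c(F)c1F`

Start with what the drawing alone can tell. C2 carries the carbonyl oxygen O3, a pentafluorophenyl ring and the methylene carbon C9. C9 bears the silyl group, whose silicon is Si6, so silicon stands two bonds away from C2 on the carbon side. What has to change to get from one side to the other?

`Fc1c(F)c(F)c([C:2](=[O:3])[CH2:9][SiH3:6])c(F)c1F>>Fc1c(F)c(F)c([C:2]([O:3][SiH3:6])=[CH2:9])c(F)c1F`

Si6-O3 forms and Si6-C9 breaks. C2-O3 drops to a single bond, and C9-C2 rises to a double bond. The step drawn here, read from left to right, is a 1,3-shift of a silyl group from carbon to oxygen.

What could one say about the cost before any calculation? The forecaster pictured silicon held by both carbon and oxygen on its way across. It reasoned that the fragment left behind would carry enolate-like negative charge over C9, C2 and O3. It argued that the pentafluorophenyl group should stabilise that charge and should lower the barrier against an alkyl ketone. For the energy of the whole step, the forecaster reasoned that the new silicon-oxygen bond would outweigh the lost silicon-carbon bond and the traded carbonyl pi bond. It thought that the electron-poor ring would favour the oxygen-bound product as well, and it expected a step running clearly downhill.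

Those are arguments, and a sceptic wants a number with a stated basis. Energies are given in electronic energy at ωB97M-V/def2-TZVP//B3LYP-D3(BJ)/def2-SVP in the gas phase and a barrier is counted from the reactant at its lowest located minimum, unless something else is named. The calculation places the saddle point at a barrier of 28.9 kcal/mol above the reactant at its lowest located minimum, in electronic energy at ωB97M-V/def2-TZVP//B3LYP-D3(BJ)/def2-SVP in the gas phase. The blind forecast of 28.0 kcal/mol for the barrier in electronic energy above the reactant at its lowest located minimum at ωB97M-V/def2-TZVP//B3LYP-D3(BJ)/def2-SVP in the gas phase came out 0.9 kcal/mol too low, which counts as a hit.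

What if the count starts where the path itself starts? The same saddle point then stands at a barrier of 27.4 kcal/mol above the minimum at the reactant end of the path, in electronic energy at ωB97M-V/def2-TZVP//B3LYP-D3(BJ)/def2-SVP in the gas phase.

Does the answer depend on the method, with the structures left alone? On the geometries optimised at B3LYP-D3(BJ)/def2-SVP, the saddle point's and those of the minima on both sides, the barrier in electronic energy above the reactant at its lowest located minimum in the gas phase comes to 31.9 kcal/mol at B3LYP-D3(BJ)/def2-SVP, 30.2 kcal/mol at B3LYP/6-31G(d), 31.1 kcal/mol at B3LYP-D3(BJ)/6-31G(d), 30.5 kcal/mol at B3LYP-D3(BJ)/def2-TZVP and 28.9 kcal/mol at ωB97M-V/def2-TZVP. How far does each change reach, taken by itself? Take the first comparison: in electronic energy in the gas phase, the change from B3LYP-D3(BJ)/def2-SVP to B3LYP/6-31G(d)//B3LYP-D3(BJ)/def2-SVP lowers the barrier, counted from the reactant at its lowest located minimum, by 1.7 kcal/mol. A second comparison poses the same question: in electronic energy in the gas phase, the change from B3LYP-D3(BJ)/def2-SVP to B3LYP-D3(BJ)/6-31G(d)//B3LYP-D3(BJ)/def2-SVP moves the barrier, counted from the reactant at its lowest located minimum, by 0.8 kcal/mol: the two values count as about the same. For the third pair, in electronic energy in the gas phase, the change from B3LYP-D3(BJ)/def2-SVP to B3LYP-D3(BJ)/def2-TZVP//B3LYP-D3(BJ)/def2-SVP lowers the barrier, counted from the reactant at its lowest located minimum, by 1.4 kcal/mol.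

One question remains: where does the step lead? The step ends at a reaction energy of -8.6 kcal/mol between the reactant and the product, each at its lowest located minimum, in electronic energy at ωB97M-V/def2-TZVP//B3LYP-D3(BJ)/def2-SVP in the gas phase. The blind forecast of -15.0 kcal/mol for the reaction energy in electronic energy between the reactant and the product, each at its lowest located minimum at ωB97M-V/def2-TZVP//B3LYP-D3(BJ)/def2-SVP in the gas phase came out 6.4 kcal/mol too low. The path gives a reaction energy of -9.8 kcal/mol between the minima at the two ends of the path, in electronic energy at ωB97M-V/def2-TZVP//B3LYP-D3(BJ)/def2-SVP in the gas phase. The same path shows a reaction energy of -7.1 kcal/mol between the minima at the two ends of the path, in electronic energy at B3LYP-D3(BJ)/def2-SVP in the gas phase.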